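How high is the barrier of this step, and what does its transition state look like?

Begin with what the forecaster could see, and what not: it could see the structures, the bonds that change, the level and the medium, and it could see no number of the calculation. The structures are these: `CCC(=O)/[C:2]([CH3:4])=[CH:3]/[C:1](C)=[O:6]>>CCC(=O)[C:2](=[CH2:4])/[CH:3]=[C:1](/C)[OH:6]`.

Read the left side along the chain. C4 is a methyl carbon bearing H4, and it sits on C2. C2 is double-bonded to C3 and also carries a second carbonyl group. C3 is joined to C1, and C1 carries the carbonyl oxygen O6. Going to the right side, H4-O6 forms and H4-C4 breaks. C4-C2 and C3-C1 rise to double bonds, while C2-C3 and C1-O6 drop to single bonds.

The step drawn here, read from left to right, is a [1,5] sigmatropic shift of hydrogen from a methyl group, cis to the carbonyl group, to the oxygen of an enone or enal, giving a dienol.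

Now the reasoning from those structures alone. The forecaster reasoned that the step would give up a carbon-hydrogen bond of a plain methyl group for a weaker oxygen-hydrogen bond. It concluded that the dienol would be less stabilized and that the step would be uphill. It thought that C4 would offer no polarizing substituent to soften its hydrogen. The forecaster argued that bending the chain into a cyclic arrangement would add to the cost. The forecaster assumed that shifts of this type would be slow, and that the uphill balance would push this barrier toward the top of the range it had in mind. Since the step would be uphill, the forecaster expected a late transition state that would resemble the product. It reasoned that the carbon-hydrogen bond to C4 should be stretched well beyond its usual value, while the forming oxygen-hydrogen bond should be only moderately elongated.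

Turn now to what the calculation found. What follows is electronic energy at ωB97M-V/def2-TZVP on geometries from B3LYP-D3(BJ)/def2-SVP in the gas phase, with each barrier counted from the reactant at its lowest located minimum, wherever nothing else is named. The two ends of the step come with a reaction energy that comes to 5.1 kcal/mol between the reactant and the product, each at its lowest located minimum, in electronic energy at ωB97M-V/def2-TZVP//B3LYP-D3(BJ)/def2-SVP in the gas phase. The climb to the saddle point is a barrier that comes to 30.7 kcal/mol above the reactant at its lowest located minimum, in electronic energy at ωB97M-V/def2-TZVP//B3LYP-D3(BJ)/def2-SVP in the gas phase. The blind forecast of 40.0 kcal/mol for the barrier in electronic energy above the reactant at its lowest located minimum at ωB97M-V/def2-TZVP//B3LYP-D3(BJ)/def2-SVP in the gas phase turned out 9.3 kcal/mol too high.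

The saddle point carries a single imaginary frequency of 1808i cm-1. Of the stretching of the two forming and breaking bonds in the imaginary mode, H4-C4 makes up 46%.

Take the carbon end of the hydrogen's path. The optimised structure has an H4-C4 distance of 1.10 Å at the reactant end of the path and an H4-C4 distance of 1.39 Å at the transition state. The forecast of 1.40 Å for H4-C4 turned out 0.01 Å too long, which counts as a hit.

On the oxygen side, the computed path has an H4-O6 distance of 0.97 Å at the product end of the path and an H4-O6 distance of 1.25 Å at the transition state. The forecast of 1.28 Å for H4-O6 turned out 0.03 Å too long, which counts as a hit.

How far have the bonds come at that point? By bond order is meant the Wiberg bond order in the IAO basis, by charge the IAO charge, at B3LYP-D3(BJ)/def2-SVP. The two bonds to the moving hydrogen stand as H4-C4 with a bond order of 0.44 at the transition state and H4-O6 with a bond order of 0.42. In the carbon frame we find C4-C2 with a bond order of 1.34 and C3-C1 with a bond order of 1.34, next to C2-C3 with a bond order of 1.40. At the oxygen end stands C1-O6 with a bond order of 1.42. The moving hydrogen appears as H4 with a charge of 0.14 e at the reactant end of the path and H4 with a charge of 0.27 e at the transition state. Its destination, in turn, appears as O6 with a charge of -0.40 e at the reactant end of the path and O6 with a charge of -0.42 e at the transition state.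

Measured as progress, H4-C4 has made 55% of its change in bond order, and H4-O6 has made 51% of its change in bond order. The two forming and breaking bonds have made 53% of their change in bond order on average, with a synchronicity of 0.96 at the transition state. As for the two bonds to H4, H4-C4 and H4-O6 are about equally far along at the transition state. Along the path the bonds change in one stage.

There remains the overall look of the transition state. The blind forecast that the transition state would be late does not hold: this is a central transition state.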